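A: Start from the drawing, `C[N+:2](C)([O-:7])[CH2:8][CH2:6]C1CC1`. N2 carries two methyl groups, the oxygen O7 and the methylene carbon C8; it bears the formal plus charge and O7 the formal minus. C8 is joined to C6, and C6 holds a cyclopropyl group and the hydrogen H6.

B: Walk along the chain from O7 for me.

A: O7, N2, C8, C6, then H6. The products are `C[N:2](C)[OH:7]` and `[CH2:8]=[CH:6]C1CC1`, so the hydrogen on C6 ends up on O7. The H6-O7 bond forms, H6-C6 breaks, C8-N2 breaks, and C6-C8 rises to a double bond.

B: All of that in the same step, then. Where do the structures come from?

A: The saddle point and the minima on both sides were optimised at B3LYP-D3(BJ)/def2-SVP, in the gas phase. Every other level here is a single point on those geometries.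

B: Then there are three open questions. How high is the barrier at the level of the geometries? What does the dispersion term do to it? And what does a different functional with a different basis set give for this step?

A: Take them in turn. Unless something else is named, an energy here is an electronic energy at B3LYP-D3(BJ)/def2-SVP in the gas phase, and a barrier is counted from the reactant at its lowest located minimum. The step has a 20.2 kcal/mol barrier in electronic energy above the reactant at its lowest located minimum at B3LYP-D3(BJ)/def2-SVP in the gas phase. Its two sides come with a 5.3 kcal/mol reaction energy in electronic energy between the separate, relaxed molecules of the two sides at B3LYP-D3(BJ)/def2-SVP in the gas phase.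

B: Now strip off the dispersion term and keep the functional and the basis set. What stands there?

A: Stripped of that term, the step has a 19.7 kcal/mol barrier in electronic energy above the reactant at its lowest located minimum at B3LYP/def2-SVP//B3LYP-D3(BJ)/def2-SVP in the gas phase. Beside it stands a -1.2 kcal/mol reaction energy in electronic energy between the separate, relaxed molecules of the two sides at B3LYP/def2-SVP//B3LYP-D3(BJ)/def2-SVP in the gas phase. At B3LYP-D3(BJ)/def2-SVP, in electronic energy, the D3(BJ) dispersion term moves the barrier, counted from the reactant at its lowest located minimum, by 0.5 kcal/mol, which counts as about the same.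

B: And PBE0-D3(BJ)/def2-TZVP, taken on those same geometries?

A: That single point gives a 24.9 kcal/mol barrier in electronic energy above the reactant at its lowest located minimum at PBE0-D3(BJ)/def2-TZVP//B3LYP-D3(BJ)/def2-SVP in the gas phase. For the two sides it gives an 8.2 kcal/mol reaction energy in electronic energy between the separate, relaxed molecules of the two sides at PBE0-D3(BJ)/def2-TZVP//B3LYP-D3(BJ)/def2-SVP in the gas phase. Set against B3LYP-D3(BJ)/def2-SVP, PBE0-D3(BJ)/def2-TZVP//B3LYP-D3(BJ)/def2-SVP raises the barrier, counted from the reactant at its lowest located minimum, by 4.7 kcal/mol, both in electronic energy in the gas phase.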